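`CN(C)C(=O)[C:4]1=[C:1](Cl)[CH2:9][S:6](=O)(=O)[CH2:3]1`

Note to self, read this one slowly.

Start with what sits where in the drawing. The ring has five atoms: C1, C4, C3, S6 and C9. S6 carries two oxygens and is flanked by the methylene carbons C3 and C9. C1 and C4 are the two alkene carbons of the ring, joined by its double bond. C1 carries a chlorine and is bonded to C9. C4 carries the dimethylamide group, attached through its carbonyl carbon, and is bonded to C3. Each methylene carbon therefore has one substituted alkene carbon as its neighbour, with the chlorine on the C9 side and the amide on the C3 side. The two sides of the ring differ, so the two bonds to S6 are two different bonds.

Here is the step as drawn: `CN(C)C(=O)[C:4]1=[C:1](Cl)[CH2:9][S:6](=O)(=O)[CH2:3]1>>CN(C)C(=O)[C:4]([C:1](Cl)=[CH2:9])=[CH2:3].O=[S:6]=O`.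

The step drawn here, read from left to right, is a cheletropic loss of sulfur dioxide from a 3-sulfolene to a diene.

Now the book-keeping across the arrow. C9-S6 breaks and C3-S6 breaks, and S6 leaves with both its oxygens as a separate molecule. C9-C1 rises to a double bond. C4-C3 rises to a double bond. C1-C4 drops to a single bond. The four carbons C9, C1, C4 and C3 stay in one chain, the chlorine stays on C1, and the dimethylamide group stays on C4. C9 and C3 end up as the two methylene ends of the diene.

What would one expect from these structures alone? The forecaster pictured a single concerted event, with both carbon-sulfur bonds lengthening in the same transition state and no intermediate on the way. The forecaster reasoned that a stretching carbon-sulfur bond should leave its methylene carbon partly electron-poor. The forecaster argued that the chlorine on C1 could feed lone-pair density into that developing system, whereas the forecaster thought the amide carbonyl on C4 would pull density out of it. C9-S6 was therefore expected to run ahead of C3-S6. The forecaster reasoned that rings of this type should need considerable heating, and it inferred a barrier to match. The forecaster assumed the step would be electronically uphill, and it concluded that the transition state would lie past the midpoint of the path, a late one.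

Two questions to carry along the path: where the saddle point lies and how high it is.

The level is B3LYP-D3(BJ)/def2-SVP in the gas phase and the energies are given in electronic energy, unless something else is named; a barrier is counted from the minimum at the reactant end of the path. By bond order is meant the Wiberg bond order in the IAO basis, by charge the IAO charge.

The atoms to watch are S6 and its two carbons, so begin with those two bonds near the start of the stretch. 1% into the stretch of the path in which the bonds change, the electronic energy at B3LYP-D3(BJ)/def2-SVP in the gas phase stands at 5.4 kcal/mol above the minimum at the reactant end of the path; C9-S6 is 1.86 Å long (bond order 0.71), C3-S6 is 1.92 Å long (0.69).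

Where does the transition state lie? The transition state lies at 48% of the stretch of the path in which the bonds change. Look at the same two bonds around that spot. 50% into the stretch of the path in which the bonds change, the electronic energy at B3LYP-D3(BJ)/def2-SVP in the gas phase stands at 20.3 kcal/mol above the minimum at the reactant end of the path; C9-S6 is 2.22 Å long (bond order 0.39), C3-S6 is 2.47 Å long (0.27).

How high is the saddle point? The climb comes out as a barrier of 20.3 kcal/mol in electronic energy above the minimum at the reactant end of the path at B3LYP-D3(BJ)/def2-SVP in the gas phase. Right beside it stands a barrier of 35.3 kcal/mol in electronic energy above the minimum at the reactant end of the path at ωB97M-V/def2-TZVP//B3LYP-D3(BJ)/def2-SVP in the gas phase. On the height, the blind forecast of 34.0 kcal/mol for the barrier in electronic energy above the minimum at the reactant end of the path at B3LYP-D3(BJ)/def2-SVP in the gas phase was 13.7 kcal/mol too high.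

Next, the position of the saddle point along the bond changes. The blind forecast that the transition state would be late does not hold: judged by how far the bond changes have come, the transition state is central.

As for the shape of the path, the forecast that the path would run in one stage holds: along the path the bonds change in one stage.

Now the sequence. The forecast that C9-S6 would change before C3-S6 along the path has the numbers leaning against it: they put C3-S6 ahead, though not by enough on every measure for a firm call.

Past the saddle point, the thing to look at is what remains of the two bonds to sulfur. 75% into the stretch of the path in which the bonds change, the electronic energy at B3LYP-D3(BJ)/def2-SVP in the gas phase stands at 14.7 kcal/mol above the minimum at the reactant end of the path; C9-S6 is 2.53 Å long (bond order 0.16), C3-S6 is 2.72 Å long (0.09). At 75% of that stretch the path is not yet at its end: the energy there lies 11.6 kcal/mol above the minimum at the product end of the path. The step has a reaction energy in electronic energy between the minima at the two ends of the path at B3LYP-D3(BJ)/def2-SVP in the gas phase that comes to 3.1 kcal/mol. This step's reaction energy is better taken from ωB97M-V/def2-TZVP, which on the same geometries gives +15.3 kcal/mol.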